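Begin with the drawn reaction, and look at which groups sit on or next to the reacting atoms: `Br/[CH:9]=[CH:1]/[CH:2]=[CH2:8].C[N:7]=[O:4]>>C[N:7]1[C@H:9](Br)[CH:1]=[CH:2][CH2:8][O:4]1`. The step drawn here, read from left to right, is a hetero-Diels-Alder reaction of a diene with a heterodienophile. What do you have on the left? The diene, `[CH2:8]=[CH:2]/[CH:1]=[CH:9]/Br`, is a chain of four carbons, C9, C1, C2 and C8, with one double bond between C9 and C1 and another between C2 and C8. At one end, C9 carries a bromine atom and a hydrogen. At the other end, C8 is a methylene end with its two hydrogens. The inner carbons, C1 and C2, bear one hydrogen each, and they are joined by a single bond. And the partner? The heterodienophile, `C[N:7]=[O:4]`, is nitrosomethane: a methyl group on N7, and N7 doubly bonded to O4, an oxygen that carries nothing else. So the two reacting atoms here sit side by side, and the methyl group sits on the nitrogen. Which bonds change? Two bonds form: C9-N7 and C8-O4. You can see what that pairs up: the bromine-bearing carbon meets nitrogen, and the methylene end meets oxygen. What becomes of the double bonds you started with? C9-C1 drops to a single bond, C2-C8 drops to a single bond, and C1-C2 rises to a double bond. N7-O4 drops to a single bond too. What is new in the product, `C[N:7]1[O:4][CH2:8][CH:2]=[CH:1][C@H:9]1Br`? It is one ring of six atoms, with nitrogen and oxygen as neighbours in it. N7 now bears the methyl group and two ring bonds, and C9 is a stereocentre as drawn, holding its bromine and its hydrogen. Both barriers are electronic energies in the gas phase, counted from the separated molecules, on geometries from B3LYP-D3(BJ)/def2-SVP. The path computed for this step runs through the exo saddle point, though the endo one is lower in energy. At B3LYP-D3(BJ)/def2-SVP this step's barrier is 12.2 kcal/mol, at B3LYP-D3(BJ)/def2-TZVP 16.2 kcal/mol: a move by +4.0 kcal/mol. For that change the class's median is +3.9 kcal/mol over 638 steps computed alike; eight of ten lie between +3.0 kcal/mol and +4.9 kcal/mol; this step lies inside that span. The barrier at B3LYP-D3(BJ)/def2-SVP with the class's median added came within 1.0 kcal/mol of the barrier at B3LYP-D3(BJ)/def2-TZVP in eight of ten or more of these steps: allow for as much on a next step of the class. This step's own sum, 16.1 kcal/mol, misses its barrier at B3LYP-D3(BJ)/def2-TZVP by 0.1 kcal/mol: within the allowance; without the median added the miss is 4.0 kcal/mol; this step is itself among the 638 steps counted.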